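I have two bonds to make in `COC[N:1]=[N+:6]=[N-:3].C[C:2](C1OCCO1)=[CH2:7]>>COC[N:1]1[N:6]=[N:3][C@:2](C)(C2OCCO2)[CH2:7]1`: N1-C7 and N3-C2. That is my starting list. N1-N6 drops to a single bond. C7-C2 drops to a single bond. As drawn, from left to right, this step is a 1,3-dipolar cycloaddition of an azide to an alkene.

Now I read the partners atom by atom. In `COC[N:1]=[N+:6]=[N-:3]` the chain runs N1, N6, N3. N1 carries the methoxymethyl group. N6 has the formal positive charge. N3 has the formal negative charge. In `[CH2:7]=[C:2](C)C1OCCO1` the double bond joins C2 and C7. C7 is the methylene end. C2 carries a methyl group and a ring of five atoms with two oxygens in it. That ring stays untouched in the drawing. The methyl group stays on C2. The methoxymethyl group stays on N1.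

So N1 gets C7 as a new neighbour, and N3 gets C2. N6 gets no new bond. Its neighbours remain N1 and N3. The drawn product is `COC[N:1]1[CH2:7][C@@:2](C)(C2OCCO2)[N:3]=[N:6]1`. I walk its new ring: N1 to N6, N6 to N3, N3 to C2, C2 to C7, C7 back to N1. That makes five atoms. C2 now has four single bonds: to N3, to C7, to the methyl group and to a carbon of the ring with the two oxygens.

The drawing ends there. Open now are the place of the transition state, the height of the barrier and the progress of the two forming bonds. I take them one at a time, and I fix my terms for that. Unless something else is named, an energy here is an electronic energy at B3LYP-D3(BJ)/def2-SVP in the gas phase and a barrier is counted from the complex of the two partners. By bond order is meant the Wiberg bond order in the IAO basis, by charge the IAO charge.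

Where does the transition state lie? The transition state is reached at 43% of the stretch of the path in which the bonds change. The bonds to watch there are N1-C7 and N3-C2. The point at 43% of the stretch of the path in which the bonds change has an electronic energy at B3LYP-D3(BJ)/def2-SVP in the gas phase of 17.9 kcal/mol above the complex of the two partners, with 2.15 Å for N1-C7 (bond order 0.33), 2.18 Å for N3-C2 (0.32).

How high is the barrier? The calculation gives a barrier of 17.9 kcal/mol above the complex of the two partners, in electronic energy at B3LYP-D3(BJ)/def2-SVP in the gas phase. Beside it stands a barrier of 22.5 kcal/mol above the complex of the two partners, in electronic energy at ωB97M-V/def2-TZVP//B3LYP-D3(BJ)/def2-SVP in the gas phase.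

How far have the two forming bonds come at the transition state? At the transition state the two forming bonds stand, on average, at 33% of their change in bond order; under 40% counts as early and over 60% as late, so it is early; the per cent of the stretch measures something else, the place on the way. The path runs in one stage.

I go on along the path and look at N1-C7 and N3-C2 once more. The point at 97% of the stretch of the path in which the bonds change has an electronic energy at B3LYP-D3(BJ)/def2-SVP in the gas phase of 13.9 kcal/mol below the complex of the two partners, with 1.57 Å for N1-C7 (bond order 0.91), 1.61 Å for N3-C2 (0.89). From the point at 97% of that stretch the energy has 10.8 kcal/mol yet to fall to the minimum at the product end of the path. The step has a reaction energy of -24.7 kcal/mol between the minima at the two ends of the path, in electronic energy at B3LYP-D3(BJ)/def2-SVP in the gas phase.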